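Take the bonds to be made and broken in this step, and name them by their atom labels as you read: `[CH:5]#[N+:7][NH-:9].CCOC(=O)[C:4]#[CH:8]>>CCOC(=O)[c:4]1[nH:9][n:7][cH:5][cH:8]1`. The step drawn here, read from left to right, is a 1,3-dipolar cycloaddition of a nitrile imine to an alkyne.

Which bonds are new? There are two: C5-C8 forms and N9-C4 forms. Is any bond lost outright? No, because each reacting atom stays joined to its old neighbour in the drawn product. What happens to those old bonds, then? C5-N7 and C8-C4 are triple bonds on the left, and you find each of them on the right as a bond of the new ring. N7-N9 belongs on your list as well; it is drawn as a single bond on the left.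

Now look at what sits at the reacting atoms. In the nitrile imine `[CH:5]#[N+:7][NH-:9]`, C5 carries one hydrogen, N7 carries the formal positive charge and no hydrogen, and N9 carries the formal negative charge and one hydrogen. In the alkyne `[CH:8]#[C:4]C(=O)OCC`, C4 carries the ethyl ester group through its carbonyl carbon, and C8 carries one hydrogen. At the saddle point, the reacting atoms form a ring of five atoms.

And what do you get? The product `CCOC(=O)[c:4]1[cH:8][cH:5][n:7][nH:9]1` is a neutral pyrazole, with a five-membered ring closed through the two new bonds. Its ester group stands on C4, right beside N9, which keeps its hydrogen, and C5 and C8 each keep theirs.

Gas phase, electronic energies, barriers from the complex of the two partners; the geometries come from B3LYP-D3(BJ)/def2-SVP. Counted from the separated molecules this step's barrier at B3LYP-D3(BJ)/def2-SVP is 1.5 kcal/mol: the two first bind to a complex 8.4 kcal/mol below them, and it is from that complex that the climb to the saddle point starts; so the barriers here count from it. The depth of the complex is no sharp number here: in a double-zeta basis close partners borrow each other's basis functions, and that lowers both the complex and the transition state by a few kcal/mol against the separated molecules. +0.1 kcal/mol: by so much this step's barrier moves from B3LYP-D3(BJ)/def2-SVP, 9.9 kcal/mol, to B3LYP-D3(BJ)/def2-TZVP, 10.0 kcal/mol. Eight of ten of the 153 steps of its class computed alike show a move between 0.0 kcal/mol and +1.3 kcal/mol, with a median of +0.8 kcal/mol: this step lies inside that span. For a next step of this class computed alike: add the class's median to the barrier at B3LYP-D3(BJ)/def2-SVP and allow for 0.8 kcal/mol: in eight of ten or more of these steps the sum lay that near the barrier at B3LYP-D3(BJ)/def2-TZVP. For this step too the sum came within the allowance: 10.7 kcal/mol, 0.7 kcal/mol from its barrier at B3LYP-D3(BJ)/def2-TZVP; with nothing added the two barriers lie 0.1 kcal/mol apart; this step is itself among the 153 steps counted.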